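The forming bond and the breaking bond both lie in this step: `[Pd+:4](<-[OH:5][B-:3]1([c:2]2ccc(cc2)F)OCCO1)(<-[P:6](c1ccccc1)(C)C)[c:1]1c(C)nn(c1C)Cc1scc(n1)-c1cccc(c1)[N+](=O)[O-]>>[Pd:4]([c:1]1c(C)nn(c1C)Cc1scc(n1)-c1cccc(c1)[N+](=O)[O-])(<-[OH:5][B:3]1OCCO1)([c:2]1ccc(F)cc1)<-[P:6](c1ccccc1)(C)C`. C2 leaves B3 for Pd4. What happens here is a transmetalation from boron to palladium. At the start Pd4 carries the pyrazole ring through C1, the phosphorus P6 and the hydroxyl oxygen O5, while B3 carries O5, the fluorophenyl ring through C2 and the oxygens of a glycol ester ring. We ran OrbMol v2, a neural network potential. P6 belongs to dimethylphenylphosphine. This is one step of the cycle, from a complex taken as formed.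

The forecaster, seeing only the drawing, read the start as a zwitterion: a cationic, T-shaped Pd4 with an open site trans to P6, held through O5 of a boronate, with C2 already near that vacancy. It reasoned that an electron-poor metal and an electron-rich boronate should make the transfer easy, because charge separation collapses along the path, while the fluorine hardly alters the nucleophilicity of the aryl ring. It still ruled out a negligible barrier and settled on a moderate one, because the glycol ester keeps boron fairly Lewis acidic and the start may hold some stabilising contact. For the saddle it pictured a four-centred arrangement of palladium, oxygen, boron and carbon, with the ipso carbon bridging, boron flattening, the bond to boron stretched and the bond to palladium still long. In the product it saw planar boron, O5 as a weak donor opposite the strongly trans-influencing C1, and C2 unfavourably opposite the phosphine. Even so, it judged that neutralising the charges and gaining a real bond from palladium to carbon should outweigh these penalties and leave the step clearly exothermic.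

The calculation answers this forecast point by point, energies first. The zero is the start, the scale gas-phase electronic energy, where nothing else is named. The path from start to end passes an 11.9 kcal/mol barrier in electronic energy, which is 11.7 kcal/mol in free energy of activation (Grimme, 298 K). Only one starting conformer was followed. The forecast of 12.0 kcal/mol for the barrier was 0.1 kcal/mol too high. 0.4 kcal/mol in electronic energy parts the two ends, which count as level. Counted in free energy, end minus start is -0.2 kcal/mol. The forecast of -14.0 kcal/mol for end minus start was 14.4 kcal/mol too low.

The geometry comes next, beginning with the bonds that change partner. Pd4-C2 is 2.34 Å at the outset, 2.15 Å at the top and 2.04 Å at the finish. The forecast of 2.22 Å for the forming bond was 0.08 Å too long. C2-B3 goes from 1.64 Å at the outset to 2.02 Å at the top. The guess for the breaking bond, 1.85 Å, lay 0.17 Å too short. At the finish B3 holds only O5 and the glycol ester oxygens, and O5 stays on Pd4. Around Pd4, C2 faces P6 and O5 faces C1 at the top. Pd4-O5 goes from 2.13 Å at the outset to 2.17 Å at the top. At the top Pd4-C1 comes to 1.98 Å; it is 1.98 Å at the outset and 1.97 Å at the finish. Pd4-P6 is 2.22 Å at the outset, 2.27 Å at the top and 2.34 Å at the finish. The angle C1-Pd4-O5 moves from 173° through 171° at the top to 175°. At the outset the angle C2-Pd4-O5 is 69°, at the top 80°, at the finish 89°. The potential copies ωB97M-V/def2-TZVPD.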